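`C[n:6]1[n:8][n:4][c:7](-c2ccc(C3OCCO3)cc2)[n:1]1`

A methyl group stands on N6 and a benzene ring stands on C7 of the reactant `C[n:6]1[n:8][n:4][c:7](-c2ccc(C3OCCO3)cc2)[n:1]1`; N1, N4 and N8 carry no substituent. Going round the ring, the atoms run N6, N8, N4, C7, N1 and back to N6, so N1 alone lies between N6 and C7 on one side, and the pair N8 and N4 lies between them on the other. This tetrazole ring is made up of five atoms, four nitrogen atoms and one carbon atom. The benzene ring is para-disubstituted: one of its carbon atoms is joined to the tetrazole, and the carbon atom para to it is joined to the acetal carbon of a five-membered dioxolane ring, which has two oxygen atoms and three carbon atoms.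

The reaction takes two atoms out of the tetrazole ring. C7-N4 breaks and N6-N8 breaks, and the pair N8 and N4 leaves as dinitrogen `N#N`, drawn with a triple bond between them. What stays behind is an open chain of three heavy atoms, N6, N1 and C7, in the nitrile imine `C[N-:6][N+:1]#[C:7]c1ccc(C2OCCO2)cc1`. In this product C7 and N1 are drawn with a triple bond, N1 bears a formal positive charge and N6 a formal negative charge. The methyl group stays on N6, at the negatively charged end of the chain. The benzene ring stays on C7, at the other end, and the dioxolane ring stays para to the chain on that benzene ring, with both of its oxygen atoms in place. No bond of the methyl group, the benzene ring or the dioxolane ring changes in the drawn equation, `C[n:6]1[n:8][n:4][c:7](-c2ccc(C3OCCO3)cc2)[n:1]1>>C[N-:6][N+:1]#[C:7]c1ccc(C2OCCO2)cc1.[N:8]#[N:4]`.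

39 reactions that we have computed ourselves make up a card of this reaction's class: each, as drawn, a loss of dinitrogen from a 2,5-disubstituted tetrazole to a nitrile imine, each with a path that joins its two ends; all of them have an acceptor group, an alkyl group or a substituted alkyl group as their varied group; this reaction, of which the same holds, is not among them. The level is ωB97M-V/def2-TZVP//B3LYP-D3(BJ)/def2-SVP in the gas phase, the energies are electronic, and a barrier counts from the minimum at the reactant end of the path. On the card the middle eight tenths of the barriers run from 45.7 kcal/mol to 52.9 kcal/mol, around a median of 51.5 kcal/mol: that median is the estimate for this reaction. With each member left out in turn, the median of the others misses its barrier by 2.3 kcal/mol on the mean and comes within two kcal/mol for 79% of them. This reaction's calculated barrier is 51.8 kcal/mol. That lies inside the span of the card's middle eight tenths. The estimate is 0.3 kcal/mol too low; this miss is smaller than the card's mean error, 2.3 kcal/mol. At the saddle point, C7-N4: between 1.78 Å and 1.83 Å in eight of ten of the card's reactions, 1.81 Å in their median, which is the estimate, 1.83 Å in the calculation, 0.02 Å apart; N6-N8: between 2.13 Å and 2.26 Å in eight of ten of the card's reactions, 2.16 Å in their median, which is the estimate, 2.15 Å in the calculation, 0.01 Å apart. Judged by how far the bond changes have come, the transition state is late.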